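`FC(F)[C:3]#[N+:4][S-:2].FC(F)(F)[N:6]=[CH2:8]`

C3-N6 and S2-C8 have to be made, and no drawn bond has to be cut outright: `FC(F)[C:3]#[N+:4][S-:2].FC(F)(F)[N:6]=[CH2:8]>>FC(F)[C:3]1=[N:4][S:2][CH2:8][N:6]1C(F)(F)F`. As drawn, from left to right, this step is a 1,3-dipolar cycloaddition of a nitrile sulfide to an imine.

Trust the drawing for what it shows and for nothing else, so read it atom by atom. In `FC(F)[C:3]#[N+:4][S-:2]`, C3 carries the difluoromethyl group and is triple-bonded to N4. N4 has a formal positive charge, and S2, bonded to N4 alone, has a formal negative one. In `FC(F)(F)[N:6]=[CH2:8]`, N6 carries the trifluoromethyl group and is double-bonded to C8, a methylene end. On the right of the arrow, C3 and N4 are joined by a double bond and the formal charges are gone. N6-C8 drops to a single bond. S2 now has two neighbours, N4 and C8, and N6 has three: C3, C8 and the carbon of the trifluoromethyl group. The drawn molecule `FC(F)C1=NSCN1C(F)(F)F` holds a ring of five atoms.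

The drawing ends there, and the rest has to come from the calculation. The level is B3LYP-D3(BJ)/def2-SVP in the gas phase and the energies are given in electronic energy, unless something else is named; a barrier is counted from the complex of the two partners. By bond order is meant the Wiberg bond order in the IAO basis.

The first thing to pin down is the saddle point. Where on the way does it stand? The transition state lies at 33% of the stretch of the path in which the bonds change. Judged by how far the bond changes have come, the transition state is early. At that spot, how far apart are C3 and N6, and S2 and C8, and what bond orders do those pairs carry? At 33% of the stretch of the path in which the bonds change the electronic energy at B3LYP-D3(BJ)/def2-SVP in the gas phase is 7.0 kcal/mol above the complex of the two partners, with C3-N6 at 2.14 Å (bond order 0.27), S2-C8 at 2.63 Å (0.32).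

Distances are one thing, the price another. What does that saddle point cost? The calculation gives a 7.0 kcal/mol barrier in electronic energy above the complex of the two partners at B3LYP-D3(BJ)/def2-SVP in the gas phase. Beside it stands an 8.8 kcal/mol barrier in electronic energy above the complex of the two partners at ωB97M-V/def2-TZVP//B3LYP-D3(BJ)/def2-SVP in the gas phase. The path runs in one stage.

Now C3-N6 and S2-C8 again, beyond the saddle point. How long are they there, and what bond orders do they reach? At 99% of the stretch of the path in which the bonds change the electronic energy at B3LYP-D3(BJ)/def2-SVP in the gas phase is 31.0 kcal/mol below the complex of the two partners, with C3-N6 at 1.45 Å (bond order 0.98), S2-C8 at 1.87 Å (0.94). The point at 99% of that stretch is not the path's end: its energy stands 4.2 kcal/mol above the minimum at the product end of the path. The whole step comes out with a reaction energy of -35.2 kcal/mol in electronic energy between the minima at the two ends of the path at B3LYP-D3(BJ)/def2-SVP in the gas phase. On the same geometries the more reliable ωB97M-V/def2-TZVP puts this step's reaction energy about 6 kcal/mol lower than B3LYP-D3(BJ)/def2-SVP does, which would make it about -41 kcal/mol.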